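`CC(C)C[C:5]#[N+:7][CH-:4][C:6](C)=[CH2:9]>>CC(C)C[C:5]1=[N:7][CH:4]=[C:6](C)[CH2:9]1`

`COC(=O)c1ccc([C:5]#[N+:7][CH-:4][C:6](C)=[CH2:9])cc1>>COC(=O)c1ccc([C:5]2=[N:7][CH:4]=[C:6](C)[CH2:9]2)cc1`

One class holds both reactions shown: taken from left to right as drawn, either one is a 1,5-electrocyclisation of a C-vinyl nitrile ylide.

The two members differ in a single group, the substituent on C5: the isobutyl member carries an isobutyl group there, and the 4-(methoxycarbonyl)phenyl member carries a benzene ring bearing a methoxycarbonyl group. On the left-hand side of each reaction stands an open chain with two formal charges of opposite sign. In this chain, C5 is triply bonded to N7, which bears the positive charge; N7 is bonded to C4, which bears the negative charge; and C4 is bonded to C6, which is doubly bonded to the methylene carbon C9. Each right-hand side is a neutral five-membered ring. One new bond, C5-C9, closes this ring. C5-N7, a triple bond on the left, is a double bond on the right. C6-C9 drops to a single bond, and C4-C6 rises to a double bond. The formal charges on N7 and C4 are gone. The changed group is attached directly to C5, an atom whose bonds change, on both sides: on the left, N7 is the other neighbour of C5, and on the right, N7 and C9 are. In the isobutyl member, C5 is bonded to the methylene carbon of the group, and the branch point stands next to that carbon. In the 4-(methoxycarbonyl)phenyl member, C5 is bonded to a carbon of the benzene ring, and the ester group stands further off, para to C5 across that ring.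

The four numbers rest on the structures optimised at B3LYP-D3(BJ)/def2-SVP; two reaction energies within 1.0 kcal/mol of each other are too close to call; otherwise the more negative one is named as the lower; right-hand side less left-hand side, taken between the reactant and the product, each at its lowest located minimum: that is either member's reaction energy; only the level changes; the reaction energies stay electronic and in the gas phase.

For the reaction energy at B3LYP/def2-SVP the calculation returns -39.6 kcal/mol for the isobutyl member and -42.3 kcal/mol for the 4-(methoxycarbonyl)phenyl member: the 4-(methoxycarbonyl)phenyl member is lower in reaction energy by 2.7 kcal/mol.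

The isobutyl member has a reaction energy of -40.5 kcal/mol at B3LYP-D3(BJ)/def2-SVP, the 4-(methoxycarbonyl)phenyl member one of -43.3 kcal/mol; the difference comes to 2.8 kcal/mol, and the lower value belongs to the 4-(methoxycarbonyl)phenyl member.

The difference, the 4-(methoxycarbonyl)phenyl member's reaction energy less the isobutyl member's, is what a formal exchange would cost or give: the 4-(methoxycarbonyl)phenyl member's reaction forwards together with the isobutyl member's backwards.

The isobutyl member's reaction energy shifts by -0.9 kcal/mol between B3LYP/def2-SVP and B3LYP-D3(BJ)/def2-SVP; the 4-(methoxycarbonyl)phenyl member's shifts by -1.0 kcal/mol; the difference between the two changes by 0.1 kcal/mol, from -2.7 kcal/mol to -2.8 kcal/mol.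

In this class, where 121 pairs of 108 reactions are counted, a reaction energy shifts by 0.9 kcal/mol in the median, a difference by 0.5 kcal/mol (sizes only); eight in ten differences change by 0.9 kcal/mol at most; a lower member can be named at B3LYP/def2-SVP in 87 pairs: at B3LYP-D3(BJ)/def2-SVP the same member is lower in 78, the other in none, and the call is too close in 9; this pair was itself counted for the class.

Looking ahead to the next pair of this class, the difference at B3LYP/def2-SVP is kept as the estimate at B3LYP-D3(BJ)/def2-SVP, with 0.9 kcal/mol either way covering eight cases out of ten; in 78 of the 87 ranked pairs the lower member stays the same; a difference changes by 0.5 kcal/mol in the median, a reaction energy on its own shifts by 0.9 kcal/mol: more, though not twice as much; whether either level is right in itself, these counts do not say.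

Held against that rule, this pair's difference changes by 0.1 kcal/mol, within the rule's 0.9 kcal/mol; at B3LYP/def2-SVP as at B3LYP-D3(BJ)/def2-SVP, the lower reaction energy belongs to the 4-(methoxycarbonyl)phenyl member.

How often such an estimate holds was counted on some computed cases of the class; for further cases it may hold less often.

The reaction energies are better taken from ωB97M-V/def2-TZVP, which on the same geometries gives -48.9 kcal/mol for the isobutyl member and -51.0 kcal/mol for the 4-(methoxycarbonyl)phenyl member.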